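Let us start with what is on the board: `c1ccc([N-:9][N+:7]#[CH:3])cc1.COC[C:5]#[CH:8]>>COC[c:5]1[n:9](-c2ccccc2)[n:7][cH:3][cH:8]1`. On the left-hand molecule, N9 carries the phenyl group, N7 sits between N9 and C3, and C3 bears a lone hydrogen. On the alkyne, C8 is the terminal carbon with its hydrogen, and C5 carries the methoxymethyl group. Two new bonds must form, C3-C8 and N9-C5. The product is a five-membered ring with the phenyl group on one nitrogen and the methoxymethyl group on the neighbouring carbon.

The step drawn here, read from left to right, is a 1,3-dipolar cycloaddition of a nitrile imine to an alkyne.

From these structures the forecaster reasoned that a dipole bare at C3 should be compact and unusually reactive. It expected an unactivated terminal alkyne to meet such a dipole over a low barrier. For the overall energy, one would expect a strongly negative value, with two pi bonds traded for two sigma bonds. The forecaster reasoned further that consuming the high-energy dipole and gaining an aromatic ring should push the energy down again.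

So how high is the climb, and what do we mean by that word? Unless something else is named, an energy here is an electronic energy at ωB97M-V/def2-TZVP on geometries from B3LYP-D3(BJ)/def2-SVP in the gas phase and a barrier is counted from the separated molecules. The calculation gives a barrier of 6.4 kcal/mol in electronic energy above the separated molecules at ωB97M-V/def2-TZVP//B3LYP-D3(BJ)/def2-SVP in the gas phase. Concerning the height of this saddle point, the blind forecast of 10.0 kcal/mol for the barrier in electronic energy above the separated molecules at ωB97M-V/def2-TZVP//B3LYP-D3(BJ)/def2-SVP in the gas phase was 3.6 kcal/mol too high.

Now we walk through the kinds of energy, keeping the same saddle point in front of us. With the zero-point term included, we write a barrier of 7.1 kcal/mol in electronic energy with zero-point energy above the separated molecules at ωB97M-V/def2-TZVP//B3LYP-D3(BJ)/def2-SVP in the gas phase. Moving on to enthalpy, we have a barrier of 6.9 kcal/mol in enthalpy above the separated molecules at ωB97M-V/def2-TZVP//B3LYP-D3(BJ)/def2-SVP in the gas phase. The free energy then gives us a barrier of 18.8 kcal/mol in free energy (harmonic, 1 atm) above the separated molecules at ωB97M-V/def2-TZVP//B3LYP-D3(BJ)/def2-SVP in the gas phase. Changing the treatment of the low modes, we arrive at a barrier of 20.1 kcal/mol in free energy (low modes after Grimme, 1 atm) above the separated molecules at ωB97M-V/def2-TZVP//B3LYP-D3(BJ)/def2-SVP in the gas phase.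

One more choice remains on the board. A standard state for dissolved species fixes the concentration at which each molecule is counted, a molar reference in place of a gas pressure. On that footing we find a barrier of 16.9 kcal/mol in free energy (harmonic, 1 M) above the separated molecules at ωB97M-V/def2-TZVP//B3LYP-D3(BJ)/def2-SVP in the gas phase. Taking the low modes the other way again, we find a barrier of 18.2 kcal/mol in free energy (low modes after Grimme, 1 M) above the separated molecules at ωB97M-V/def2-TZVP//B3LYP-D3(BJ)/def2-SVP in the gas phase.

Next we hold the structures still and change the method. Level after level on the same structures (the saddle point and the minima on both sides, from B3LYP-D3(BJ)/def2-SVP), the barrier in electronic energy above the separated molecules in the gas phase reads 2.9 kcal/mol at B3LYP-D3(BJ)/def2-SVP, 6.1 kcal/mol at M06-2X/6-311+G(d,p), 6.1 kcal/mol at ωB97X-D/6-311+G(d,p) and 6.4 kcal/mol at ωB97M-V/def2-TZVP. Starting from the method of the geometry, in electronic energy in the gas phase, the change from B3LYP-D3(BJ)/def2-SVP to M06-2X/6-311+G(d,p)//B3LYP-D3(BJ)/def2-SVP raises the barrier, counted from the separated molecules, by 3.2 kcal/mol. Turning to the other functional, in electronic energy in the gas phase, the change from B3LYP-D3(BJ)/def2-SVP to ωB97X-D/6-311+G(d,p)//B3LYP-D3(BJ)/def2-SVP raises the barrier, counted from the separated molecules, by 3.2 kcal/mol.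

Continuum solvent comes last on our list, with four cases to write down. First, at B3LYP-D3(BJ)/def2-SVP, in electronic energy, a conductor-like polarizable continuum model of acetonitrile in place of the gas phase raises the barrier, counted from the separated molecules, by 1.6 kcal/mol. Second, at B3LYP-D3(BJ)/def2-SVP, in electronic energy, the SMD (solvation model based on density) continuum model of acetonitrile in place of the gas phase moves the barrier, counted from the separated molecules, by 0.9 kcal/mol: the two values count as about the same. Third, at B3LYP-D3(BJ)/def2-SVP, in electronic energy, a conductor-like polarizable continuum model of toluene in place of the gas phase moves the barrier, counted from the separated molecules, by 0.9 kcal/mol: the two values count as about the same. Fourth, at B3LYP-D3(BJ)/def2-SVP, in electronic energy, the SMD (solvation model based on density) continuum model of toluene in place of the gas phase moves the barrier, counted from the separated molecules, by 0.3 kcal/mol: the two values count as about the same.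

Where does the step lead? We have a -105.2 kcal/mol reaction energy in electronic energy between the minima at the two ends of the path at ωB97M-V/def2-TZVP//B3LYP-D3(BJ)/def2-SVP in the gas phase. We also have a -101.9 kcal/mol reaction energy in electronic energy between the minima at the two ends of the path at B3LYP-D3(BJ)/def2-SVP in the gas phase. We finally take a -112.1 kcal/mol reaction energy in electronic energy between the separate, relaxed molecules of the two sides at ωB97M-V/def2-TZVP//B3LYP-D3(BJ)/def2-SVP in the gas phase. The blind forecast of -75.0 kcal/mol for the reaction energy in electronic energy between the separate, relaxed molecules of the two sides at ωB97M-V/def2-TZVP//B3LYP-D3(BJ)/def2-SVP in the gas phase was 37.1 kcal/mol too high.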